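`COC(=O)[N-:3][N+:8](C)=[CH2:2].CO[C:1]#[CH:7]`

Bonds to make in this step: C2-C7 and N3-C1. Bonds whose drawing changes on top of that: C2-N8 drops to a single bond, and C7-C1 stands as a triple bond on the left and as a double bond on the right. The reaction as drawn: `COC(=O)[N-:3][N+:8](C)=[CH2:2].CO[C:1]#[CH:7]>>COC(=O)[N:3]1[N:8](C)[CH2:2][CH:7]=[C:1]1OC`.

Reading the left partner from its labels: N3 carries the formal negative charge and also the methoxycarbonyl group, N8 carries the formal positive charge and a methyl group, and C2 is the methylene end, doubly bonded to N8. N3 and N8 are bonded to each other. In the right partner, C1 carries the methoxy group and C7 carries the lone hydrogen of the alkyne. So the new bonds tie the methylene end C2 to the hydrogen-bearing C7, and the negatively charged N3 to the methoxy-bearing C1. The product is a five-membered ring with two neighbouring nitrogens and one carbon-carbon double bond, and it carries no formal charges. In that ring, N3 keeps the methoxycarbonyl group, N8 keeps its methyl group, C1 keeps the methoxy group and C7 keeps its hydrogen.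

As drawn, from left to right, this step is a 1,3-dipolar cycloaddition of an azomethine imine to an alkyne.

Conventions for these notes: unless something else is named, an energy here is an electronic energy at B3LYP-D3(BJ)/def2-SVP in the gas phase and a barrier is counted from the complex of the two partners. For the bonds, the charges are IAO charges and the bond orders are of Wiberg's kind, in the IAO basis.

Two atom pairs to watch along the path: C2 with C7, and N3 with C1. 2% of the way along the stretch of the path in which the bonds change, the electronic energy at B3LYP-D3(BJ)/def2-SVP in the gas phase lies 5.1 kcal/mol above the complex of the two partners; C2-C7 measures 2.58 Å (bond order 0.08), N3-C1 measures 2.84 Å (0.04).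

Where does the transition state lie? 26% of the stretch of the path in which the bonds change lies before the transition state. How high is it? The calculation gives a 9.6 kcal/mol barrier in electronic energy above the complex of the two partners at B3LYP-D3(BJ)/def2-SVP in the gas phase. Right beside that stands a 12.9 kcal/mol barrier in electronic energy above the complex of the two partners at ωB97M-V/def2-TZVP//B3LYP-D3(BJ)/def2-SVP in the gas phase.

Which of C2-C7 and N3-C1 has come further at that point? At the transition state, C2-C7 is further along than N3-C1. How far have the bond changes come there? Judged by how far the bond changes have come at the transition state, 23% on average (under 40% early, over 60% late), the transition state is early; the per cent of the stretch says where it lies on the way, which is another measure.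

And do the two new bonds change together or one after the other? Along the path C2-C7 changes before N3-C1. At what point is each new bond at half of its change? C2-C7 reaches half of its change at 34% of the stretch of the path in which the bonds change, and N3-C1 reaches half of its change at 65% of that stretch. The path has a single stage.

Next stop on the path: the atoms C2, C7, N3 and C1 once more. 76% of the way along the stretch of the path in which the bonds change, the electronic energy at B3LYP-D3(BJ)/def2-SVP in the gas phase lies 27.7 kcal/mol below the complex of the two partners; C2-C7 measures 1.54 Å (bond order 0.97), N3-C1 measures 1.91 Å (0.64). From the point at 76% of that stretch the energy has 31.0 kcal/mol yet to fall to the minimum at the product end of the path. The step has a reaction energy of -58.7 kcal/mol in electronic energy between the minima at the two ends of the path at B3LYP-D3(BJ)/def2-SVP in the gas phase.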